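Bonds to make and break in `COc1ccc([C:2]2=[CH:9][CH2:4][CH2:5]2)cc1>>COc1ccc([C:2]([CH:9]=[CH2:4])=[CH2:5])cc1`: C4-C5 breaks, C4-C9 rises to a double bond, C2-C5 rises to a double bond, and C9-C2 drops to a single bond. No pair of atoms gets a connection it lacked on the left, so this is one cut plus three reassignments of bond order. On the left the ring has four carbons, running C2, C9, C4, C5 around it, with the double bond between C2 and C9 and the two methylene carbons C4 and C5 on the saturated side. C9 carries one hydrogen, C4 and C5 carry two each, and C2 carries the para-methoxyphenyl group. C4-C5 is the ring bond opposite the double bond, so breaking it opens the ring. That leaves the chain C5, C2, C9, C4, with a methylene carbon at each end. Electron pairs, for my own bookkeeping: the pair between C4 and C5 and the second pair between C2 and C9 are the two that shift, and they reappear between C4 and C9 and between C2 and C5. On the right stands an open chain with two double bonds, C2-C5 and C4-C9, joined by the single bond C9-C2: a conjugated diene. The para-methoxyphenyl group stays on C2, which becomes an inner carbon of the diene, and nothing in that group is among the changes. No hydrogen moves either. So the thing to pin down: how high is the saddle point between the ring and the open chain? Each number in a solvent rests on single points at the gas-phase geometries, in electronic energy at B3LYP-D3(BJ)/def2-SVP, and is set against the gas phase; the barrier is counted from the minimum at the reactant end of the path; up to 0.5 kcal/mol counts as about the same. The calculation gives the ring opening a barrier of 35.5 kcal/mol in the gas phase. In acetonitrile the conductor-like model leaves the barrier unchanged to the tenth of a kcal/mol and SMD raises it by 1.0 kcal/mol: the first counts as about the same as in the gas phase. C4 and C5, bonded to each other on the left, are the two terminal methylene carbons on the right. In toluene the conductor-like model leaves the barrier unchanged to the tenth of a kcal/mol and SMD raises it by 1.1 kcal/mol: the first counts as about the same as in the gas phase. The methoxy group stands para to C2 on the benzene ring as drawn. Acetonitrile and toluene leave the barrier about where the other does, 0.0 kcal/mol apart, both in the conductor-like model. The charges are IAO charges. The labelled atoms are the ring carbons of the reactant as drawn, C2, C9, C4 and C5, and the bonds that change at them are C4-C5, C4-C9, C2-C5 and C9-C2. The labelled atoms bear about as much charge, whatever its sign, at the transition state as at the reactant end of the path. Of every 100 steps computed alike whose labelled atoms bear about as much charge, signs aside, at the transition state, acetonitrile in the conductor-like model lowers the barrier in 51, leaves it about the same in 33 and raises it in 16: this step is one of the 33 with about the same barrier; in SMD acetonitrile raises this step's barrier.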